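`C[C@@H:1]1[C:5](=[O:6])[CH2:3][CH:9]=[C:4]1c1ccc(Cl)cc1`

A methyl group sits on C1, a para-chlorophenyl group on C4, and the ketone oxygen O6 on C5 in this step: `C[C@@H:1]1[C:5](=[O:6])[CH2:3][CH:9]=[C:4]1c1ccc(Cl)cc1>>C/[CH:1]=[C:4](/c1ccc(Cl)cc1)[CH:9]=[CH2:3].[C-:5]#[O+:6]`. As drawn, from left to right, this step is a cheletropic loss of carbon monoxide from a cyclic ketone to a diene. The reactant is a five-membered ring of C1, C5, C3, C9 and C4, with the ketone at C5 and a double bond between C4 and C9. C1 also carries one hydrogen and is drawn as a stereocentre. C3 is a methylene group between C5 and C9, and C9 carries one hydrogen. Two molecules stand on the product side: the open-chain diene `[CH2:3]=[CH:9]/[C:4](=[CH:1]\C)c1ccc(Cl)cc1` and carbon monoxide, `[C-:5]#[O+:6]`. The diene is a chain of four carbons, C1, C4, C9 and C3, with the methyl group on C1 and a methylene end at C3. C1-C5 and C3-C5 break. C5 and O6 leave as carbon monoxide, drawn with a triple bond between them. C1-C4 rises to a double bond, C9-C3 rises to a double bond, and C4-C9 drops to a single bond. In the diene, C1 is no longer a stereocentre, and the double bond between C1 and C4 is drawn with the methyl group and the para-chlorophenyl group on opposite sides. All energies are electronic energies in the gas phase; the two levels differ in how the energy is computed, not in the structures: the geometries are those of B3LYP-D3(BJ)/def2-SVP; a reaction energy is the difference between the separate, relaxed molecules of the two sides. At B3LYP-D3(BJ)/def2-SVP this step's reaction energy is 31.6 kcal/mol; at B3LYP-D3(BJ)/def2-TZVP it is 25.0 kcal/mol; the shift is -6.6 kcal/mol. Among the 454 steps counted for this class, the same change of level shifts the reaction energy by -6.3 kcal/mol in the median, by -6.9 kcal/mol to -5.6 kcal/mol in eight of ten; this step is among those counted and lies inside that span. As to a further step of the class, its reaction energy at B3LYP-D3(BJ)/def2-SVP less 6.3 kcal/mol stands for the one at B3LYP-D3(BJ)/def2-TZVP, allowing 0.7 kcal/mol, that span's farthest reach from its median; what the margin covers is the shift's spread among the counted steps, not the error of either level. Worked on this step, 31.6 kcal/mol less 6.3 kcal/mol makes 25.3 kcal/mol; the value computed at B3LYP-D3(BJ)/def2-TZVP is 25.0 kcal/mol; the difference, 0.3 kcal/mol, is inside the margin.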